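What sits on the reacting atoms? In `CC(C)O[C:1](=[O:8])[CH:4]=[C:5]=[O:2]`, the ketene carbon C5 carries O2 and is joined to C4. C4 bears one hydrogen and the ester carbon C1. On C1 you find the carbonyl oxygen O8 and an isopropoxy group. In `c1csc([CH:7]=[O:3])c1`, the aldehyde carbon C7 carries O3, one hydrogen and a thiophene ring, attached through the ring carbon next to sulfur. The whole reaction reads `CC(C)O[C:1](=[O:8])[CH:4]=[C:5]=[O:2].c1csc([CH:7]=[O:3])c1>>CC(C)O[C:1]1=[CH:4][C:5](=[O:2])[O:3][C@@H:7](c2cccs2)[O:8]1`. As drawn, from left to right, this step is a [4+2] cycloaddition of an alpha-oxoketene with a carbonyl compound to a 1,3-dioxin-4-one.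

Which atoms does each molecule bring? The first brings the chain O8, C1, C4, C5, and the aldehyde brings C7 and O3. Now follow the bonds. Which new ones are needed? Two bonds form: O8-C7 joins the ester oxygen to the aldehyde carbon, and C5-O3 joins the aldehyde oxygen to the ketene carbon. What happens along the chain? O8-C1 drops to a single bond, C1-C4 rises to a double bond, and C4-C5 drops to a single bond. In the aldehyde, C7-O3 drops to a single bond. And the isopropoxy group and the thiophene ring? You can see that they stay on C1 and C7, with their own bonds as drawn.

So what is new in the product? You now have a six-membered ring of C1, C4, C5, O3, C7 and O8. C7 bears O3, O8, one hydrogen and the thiophene ring, and it is drawn with a defined configuration. C1 carries O8 and the isopropoxy oxygen on its ring double bond. C5 bears the carbonyl oxygen O2 and the ring oxygen O3.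

Counted from the separated molecules; in this class two molecules meet at the saddle point; all at B3LYP-D3(BJ)/def2-SVP, geometries and harmonic frequencies too, as ideal gases at 298.15 K and 1 atm each. Added here are the changes in zero-point energy and thermal enthalpy and the entropy term, which is minus the temperature times the change in entropy. 2.3 kcal/mol in electronic energy, 17.6 kcal/mol in free energy: a correction of +15.3 kcal/mol. The entropy term alone comes to +14.2 kcal/mol: at the saddle point two molecules move as one unit, and free motion has turned into vibration. Over 66 counted reactions of the class: a median of +15.2 kcal/mol, +14.0 kcal/mol to +16.2 kcal/mol for four in five; here it lies inside that range. A margin of 1.2 kcal/mol around the electronic barrier plus 15.2 kcal/mol took in at least four in five of these reactions: keep it for a further reaction. 2.3 kcal/mol plus 15.2 kcal/mol makes 17.5 kcal/mol; computed: 17.6 kcal/mol; the gap, 0.1 kcal/mol, lies inside the margin.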